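Student: How close can somebody come to the saddle point of this loss of dihydrogen from the drawn structures alone?

Tutor: Let us begin with what the forecaster could see, and what stayed hidden. It saw the reactant `C=CC(O)[N:5]([OH:1])[NH2:9]` and the two products, `[H]/[N:9]=[N+:5](\[C@@H](O)C=C)[O-:1]` and `[H][H]`. It was told which bonds change, and at which level and in which medium the question was asked. It saw no energy, no length and no bond order from the calculation.

The drawings themselves say this. N5 carries the hydroxyl group made of O1 and H1, the amino nitrogen N9, and a carbon that bears a further hydroxyl group and a vinyl group. H9 sits on N9. Between reactant and products O1-H1 breaks, N9-H9 breaks, and H1-H9 forms. In the product N5 is drawn with a positive formal charge, O1 with a negative one, and N5-N9 rises to a double bond. The reacting atoms H1, O1, N5, N9 and H9 make a ring of five atoms at the transition state.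

Now the forecast. The forecaster reasoned that two strong polar bonds to hydrogen have to be given up for one nonpolar bond. It argued that the two hydrogens differ in partial charge in the reactant, so the shift of charge should be costly and the barrier should be large. The forecaster thought that the five-membered ring would be easier to reach than a four-centre arrangement. It reasoned that the new double bond beside the oxide would keep the barrier under the top values for simple eliminations of this kind. The forecaster judged the vinyl and hydroxyl groups on the neighbouring carbon to be spectators that would change the barrier only marginally. For the geometry, the forecaster pictured a bond between the two hydrogens that would be close to made. It expected the bond from nitrogen to hydrogen to be strongly stretched. The forecaster held that the heavy atoms would already show double-bond character between the nitrogens. On these reasons the forecaster concluded that the transition state would be late.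

What does the calculation give? Geometry comes first: the saddle point shows lengths of 1.01 Å for H1-H9 and 1.45 Å for N9-H9 and 1.39 Å for O1-H1 at the transition state. For the electronic side a convention is needed: the charges are IAO charges and the bond orders are of Wiberg's kind, in the IAO basis, at B3LYP-D3(BJ)/def2-SVP on the data set's geometries. On how far each hydrogen has left its heavy atom: N9-H9 has made 51% of its change in bond order at the transition state, and O1-H1 has made 52% of its change in bond order. For the new bond, H1-H9 has made 45% of its change in bond order. Over all three, the three forming and breaking bonds have made 49% of their change in bond order on average. The calculation also gives a synchronicity of 0.96 at the transition state. In the heavy-atom frame it finds N5-N9 with a bond order of 1.33 at the transition state and N5-O1 with a bond order of 1.21. The two hydrogens appear as H9 with a charge of 0.02 e and H1 with a charge of 0.08 e.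

Then the energies, and again a convention: the level is B3LYP-D3/TZVP in the gas phase and the energies are given in electronic energy, unless something else is named; a barrier is counted from the reactant as the data set optimised it on its own. The energies are the RGD1 data set's own, at B3LYP-D3/TZVP; the set assigned the saddle point to this reaction with a trained classifier and reports no path followed from it at a DFT level; bond orders and charges are ours, at B3LYP-D3(BJ)/def2-SVP on the data set's geometries. The calculation gives a 65.4 kcal/mol barrier in electronic energy at B3LYP-D3/TZVP in the gas phase (above the reactant as the data set optimised it on its own). Between the two sides it gives a reaction energy of 25.3 kcal/mol in electronic energy at B3LYP-D3/TZVP in the gas phase (between the molecules of the two sides, each as the data set optimised it on its own). For the back reaction it gives a reverse barrier of 40.1 kcal/mol in electronic energy at B3LYP-D3/TZVP in the gas phase (above the separate products, each as the data set optimised it on its own).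

Student: And how do the guesses stand, one by one?

Tutor: On the height: the blind forecast of 58.0 kcal/mol for the barrier in electronic energy at B3LYP-D3/TZVP in the gas phase (above the reactant as the data set optimised it on its own) came out 7.4 kcal/mol too low. On the new bond: the blind forecast of 0.98 Å for H1-H9 at the transition state came out 0.03 Å too short, which counts as a hit. On the bond from nitrogen: the forecast of 1.42 Å for N9-H9 came out 0.03 Å too short, which counts as a hit. On where the saddle point lies: the blind forecast that the transition state would be late does not hold: the saddle point is central.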